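`O=[C:2]=[C:4](F)F.C[C:7]#[C:1]C1CCC1`

Two bonds have to form here, C4-C1 and C2-C7, in `O=[C:2]=[C:4](F)F.C[C:7]#[C:1]C1CCC1>>C[C:7]1=[C:1](C2CCC2)[C:4](F)(F)[C:2]1=O`. On the left, C2 is the ketene carbon that carries the oxygen, and C4 is the carbon with the two fluorines. In the alkyne, C7 carries the methyl group and C1 carries the cyclobutyl group. C4-C2 drops to a single bond. C7-C1 is drawn triple on the left and double on the right. Nothing leaves: every atom of both starting molecules ends up in the product, which carries a new four-membered ring with a ketone carbonyl and keeps its cyclobutyl group.

The step drawn here, read from left to right, is a [2+2] cycloaddition of a ketene with an alkyne to a cyclobutenone.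

Anyone planning this reaction has a few open questions. How high is the climb to the saddle point? Does that height stay put when the energy is counted another way? And where does the count start?

Unless something else is named, barriers are counted from the separated molecules and given in electronic energy, in the gas phase, at ωB97M-V/def2-TZVP//B3LYP-D3(BJ)/def2-SVP. For this saddle point the calculation finds a barrier of 2.0 kcal/mol at ωB97M-V/def2-TZVP//B3LYP-D3(BJ)/def2-SVP in the gas phase, in electronic energy, above the separated molecules. Now the other kinds of energy come in, one at a time. The first is zero-point energy, which brings a barrier of 2.7 kcal/mol at ωB97M-V/def2-TZVP//B3LYP-D3(BJ)/def2-SVP in the gas phase, in electronic energy with zero-point energy, above the separated molecules.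

The enthalpy of activation is the heat content of the saddle point minus the heat content of the starting point. For enthalpy, the computed figure is a barrier of 2.3 kcal/mol at ωB97M-V/def2-TZVP//B3LYP-D3(BJ)/def2-SVP in the gas phase, in enthalpy, above the separated molecules. The barrier, counted from the separated molecules, moves by 0.3 kcal/mol when enthalpy takes the place of electronic energy at B3LYP-D3(BJ)/def2-SVP in the gas phase: the two values count as about the same.

Free energy comes next, and here the calculation has a barrier of 15.8 kcal/mol at ωB97M-V/def2-TZVP//B3LYP-D3(BJ)/def2-SVP in the gas phase, in free energy (harmonic, 1 atm), above the separated molecules. The barrier, counted from the separated molecules, rises by 13.8 kcal/mol when free energy (harmonic, 1 atm) takes the place of electronic energy at B3LYP-D3(BJ)/def2-SVP in the gas phase. The low modes can be handled another way, and that version stands at a barrier of 16.1 kcal/mol at ωB97M-V/def2-TZVP//B3LYP-D3(BJ)/def2-SVP in the gas phase, in free energy (low modes after Grimme, 1 atm), above the separated molecules. A switch of standard state leads to a barrier of 14.2 kcal/mol at ωB97M-V/def2-TZVP//B3LYP-D3(BJ)/def2-SVP in the gas phase, in free energy (low modes after Grimme, 1 M), above the separated molecules.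

That leaves the starting point. The two molecules can settle into a complex, and the count can begin there instead of from the molecules apart. Starting from that minimum, the calculation has a barrier of 6.4 kcal/mol at ωB97M-V/def2-TZVP//B3LYP-D3(BJ)/def2-SVP in the gas phase, in electronic energy, above the complex of the two partners. How far apart do the two zeros lie? Counted from the complex of the two partners the barrier in electronic energy at B3LYP-D3(BJ)/def2-SVP in the gas phase is 6.6 kcal/mol higher than counted from the separated molecules. The depth of the complex is no sharp number here: in a double-zeta basis close partners borrow each other's basis functions, and that lowers both the complex and the transition state by a few kcal/mol against the separated molecules.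

Last comes where the step leads. The path has a -71.0 kcal/mol reaction energy at ωB97M-V/def2-TZVP//B3LYP-D3(BJ)/def2-SVP in the gas phase, in electronic energy, between the minima at the two ends of the path. The geometry method reports a -68.6 kcal/mol reaction energy at B3LYP-D3(BJ)/def2-SVP in the gas phase, in electronic energy, between the minima at the two ends of the path.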